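In `CO[C:5]1=[CH:3][C@H:4](Cc2ccccc2)[C:8]1=O>>CO[C:5](/[CH:3]=[CH:4]\Cc1ccccc1)=[C:8]=O`, the one bond that has to break is C8-C4, and no bond has to form between atoms that start apart. The reactant `CO[C:5]1=[CH:3][C@H:4](Cc2ccccc2)[C:8]1=O` is a four-membered ring carrying a carbonyl group. Going round that ring one meets C5, C3, C4 and C8. C5 bears the methoxy group and is joined to C3 by a double bond; C3 bears one hydrogen. C4 bears one hydrogen and the benzyl group and is the stereocentre of the molecule. C8 is the carbonyl carbon, bonded to C4 and C5 in the ring. C8-C4 is one of the two ring bonds at C8; the other is C8-C5, which stays. In the product `CO[C:5](/[CH:3]=[CH:4]\Cc1ccccc1)=[C:8]=O`, that ring is gone, and the phenyl ring of the benzyl group is untouched. C8 keeps its oxygen and C5 as its only neighbours, and C4 ends as a chain carbon with one hydrogen and the benzyl group. C5 keeps the methoxy group, and it is joined to C3 by a single bond and to C8 by a double bond. As drawn, from left to right, this step is an electrocyclic ring opening of a cyclobutenone to a vinylketene. Bond orders are Wiberg bond orders in the IAO basis. As drawn, C8-C5 rises to a double bond, C3-C4 rises to a double bond, and C5-C3 drops to a single bond. Along the path the bonds change in one stage.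

The drawings give atoms and bonds; the energies come from the calculation. Unless something else is named, an energy here is an electronic energy at B3LYP-D3(BJ)/def2-SVP in the gas phase, and a barrier is counted from the minimum at the reactant end of the path. The bond to watch along the path is C8-C4, the ring bond that has to break. On C8-C4, the point at 2% of the stretch of the path in which the bonds change has an electronic energy at B3LYP-D3(BJ)/def2-SVP in the gas phase of 8.2 kcal/mol above the minimum at the reactant end of the path, with 1.66 Å for C8-C4 (bond order 0.86). At what point of the stretch does C8-C4 reach half of its change? C8-C4 reaches half of its change at 49% of the stretch of the path in which the bonds change. Where does the transition state lie? The transition state lies at 59% of that stretch. How high does that saddle point stand? The climb comes to a barrier of 33.3 kcal/mol above the minimum at the reactant end of the path, in electronic energy at B3LYP-D3(BJ)/def2-SVP in the gas phase, set beside a barrier of 37.4 kcal/mol above the minimum at the reactant end of the path, in electronic energy at ωB97M-V/def2-TZVP//B3LYP-D3(BJ)/def2-SVP in the gas phase. How far has the bond change come at the transition state? Judged by how far the bond change has come at the transition state, 64% (under 40% early, over 60% late), the transition state is late; the per cent of the stretch says where it lies on the way, which is another measure. Beyond the saddle point the eye goes back to C8 and C4: the point at 75% of the stretch of the path in which the bonds change has an electronic energy at B3LYP-D3(BJ)/def2-SVP in the gas phase of 30.5 kcal/mol above the minimum at the reactant end of the path, with 2.39 Å for C8-C4 (bond order 0.20). The point at 75% of that stretch is not the path's end: its energy stands 17.3 kcal/mol above the minimum at the product end of the path. The step as drawn carries a 13.2 kcal/mol reaction energy between the minima at the two ends of the path, in electronic energy at B3LYP-D3(BJ)/def2-SVP in the gas phase.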